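Exam question: follow the step `COc1ccccc1[N+:7]([BH-:3](C)C)=[CH2:8]>>COc1ccccc1[N:7]([B:3](C)C)[CH3:8]` from the reactant end to the product end, and state where the transition state lies and how high the barrier stands.

The bond H3-C8 has to be made and the bond B3-H3 has to be broken. In the structure on the left, the hydrogen H3 is bonded to B3, which bears two methyl groups and a formal negative charge. B3 is bonded to N7, which bears a formal positive charge, the aromatic ring with its methoxy group, and a double bond to the methylene carbon C8. On the right, the former H3 is bonded to C8, which is now a methyl group on N7, and both formal charges are gone. C8-N7 drops to a single bond. On the left B3 has four bonds, to H3, N7 and two methyl carbons; on the right it has three, to N7 and the two methyl carbons. N7 has three neighbours on both sides: B3, C8 and a ring carbon. The ring of six carbon atoms carries N7 and the methoxy group on neighbouring atoms, and the drawing leaves it as it is. The three atoms B3, N7 and C8 form a chain with N7 in the middle, and H3 passes from one end of that chain to the other.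

The step drawn here, read from left to right, is a hydride shift from boron to carbon in the Lewis adduct of a borane and an imine. The step starts from the Lewis adduct of the borane and the imine, and the B-N bond stays; the saddle point and the path are computed here for that adduct alone, in the gas phase.

The answer rests on one convention: unless something else is named, barriers are counted from the minimum at the reactant end of the path and given in electronic energy, in the gas phase, at B3LYP-D3(BJ)/def2-SVP. For the atoms along the path, by bond order is meant the Wiberg bond order in the IAO basis, by charge the IAO charge. The path is now followed from the reactant end. The path has a single stage.

Where on this path does the transition state lie? The transition state comes at 18% of the stretch of the path in which the bonds change. How high does it stand? The climb comes out as a barrier that comes to 22.5 kcal/mol above the minimum at the reactant end of the path, in electronic energy at B3LYP-D3(BJ)/def2-SVP in the gas phase. Beside it stands a barrier that comes to 23.8 kcal/mol above the minimum at the reactant end of the path, in electronic energy at ωB97M-V/def2-TZVP//B3LYP-D3(BJ)/def2-SVP in the gas phase. How far have the two bonds come at that saddle point? Early or late is judged here by the bond orders: on average the two forming and breaking bonds have come 13% of their way at the transition state (early under 40%, late over 60%), which makes it early; the place on the way, in per cent of the stretch, is a second measure.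

For B3-H3 and H3-C8, at 24% of the stretch of the path in which the bonds change, the electronic energy at B3LYP-D3(BJ)/def2-SVP in the gas phase is 22.4 kcal/mol above the minimum at the reactant end of the path, with H3-C8 at 1.88 Å (bond order 0.13), B3-H3 at 1.28 Å (0.73). Staying with H3-C8 and B3-H3, at 100% of that stretch the energy is -15.1 kcal/mol, with H3-C8 at 1.12 Å (bond order 0.89), B3-H3 at 2.00 Å (0.04). The point at 100% of that stretch is not the path's end: its energy stands 26.0 kcal/mol above the minimum at the product end of the path. The step has a reaction energy of -41.1 kcal/mol between the minima at the two ends of the path, in electronic energy at B3LYP-D3(BJ)/def2-SVP in the gas phase.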